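Start at the reactant end of the path and trust only what is drawn: `O=C1CC[N+:4](=[CH2:2])[N-:8]1.FC(F)(F)OC[C:1]#[CH:6]>>O=C1CC[N:4]2[CH2:2][CH:6]=[C:1](COC(F)(F)F)[N:8]12`. The step drawn here, read from left to right, is a 1,3-dipolar cycloaddition of an azomethine imine to an alkyne. Here is what the drawing itself allows. The partner `[CH2:2]=[N+:4]1CCC(=O)[N-:8]1` is a five-membered ring with a carbonyl group in it and two nitrogens side by side. N4 bears the positive formal charge and holds the methylene carbon C2 by a double bond. N8 bears the negative formal charge and is bonded to N4 and to the carbonyl carbon. The other partner, `[CH:6]#[C:1]COC(F)(F)F`, has its triple bond between C1 and C6. C6 is the terminal carbon and carries a hydrogen, while C1 carries a methylene group that leads through oxygen to the trifluoromethyl group.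

Now compare the other side of the arrow. Two bonds form, C2-C6 and N8-C1. C2-N4 drops to a single bond. C6-C1 is a triple bond on the left and a double bond on the right. The product as drawn has two five-membered rings that share the nitrogen-nitrogen bond. C1, the carbon with the side chain, ends up on N8, and the terminal C6 ends up on C2.

The drawing leaves open what the crossing costs and how the two bonds share the path. Any number needs its terms stated: unless something else is named, an energy here is an electronic energy at B3LYP-D3(BJ)/def2-SVP in the gas phase and a barrier is counted from the complex of the two partners. Likewise, by bond order is meant the Wiberg bond order in the IAO basis, by charge the IAO charge.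

How high is the barrier between the two ends, then? The calculation gives a barrier of 11.4 kcal/mol above the complex of the two partners, in electronic energy at B3LYP-D3(BJ)/def2-SVP in the gas phase. Beside it stands a barrier of 14.7 kcal/mol above the complex of the two partners, in electronic energy at ωB97M-V/def2-TZVP//B3LYP-D3(BJ)/def2-SVP in the gas phase.

Where on the path does the transition state lie? The transition state comes at 33% of the stretch of the path in which the bonds change. How far have the bond changes come there? Judged by how far the bond changes have come at the transition state, 27% on average (under 40% early, over 60% late), the transition state is early; the per cent of the stretch says where it lies on the way, which is another measure. What do C2-C6 and N8-C1 actually look like at that point? At 33% of the stretch of the path in which the bonds change, the electronic energy at B3LYP-D3(BJ)/def2-SVP in the gas phase is 11.4 kcal/mol above the complex of the two partners, with C2-C6 at 2.16 Å (bond order 0.35), N8-C1 at 2.37 Å (0.22).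

Do these two bonds change together, or one after the other? Along the path N8-C1 lags behind C2-C6. How far apart on the stretch do they stand? C2-C6 has made half of its change by 42% of the stretch of the path in which the bonds change, and N8-C1 has made half of its change by 62% of that stretch.

What has become of C2-C6 and N8-C1 further along? At 73% of the stretch of the path in which the bonds change, the electronic energy at B3LYP-D3(BJ)/def2-SVP in the gas phase is 14.8 kcal/mol below the complex of the two partners, with C2-C6 at 1.59 Å (bond order 0.93), N8-C1 at 1.92 Å (0.67). At 73% of that stretch the path is not yet at its end: the energy there lies 37.4 kcal/mol above the minimum at the product end of the path. The calculation finds a reaction energy of -52.2 kcal/mol between the minima at the two ends of the path, in electronic energy at B3LYP-D3(BJ)/def2-SVP in the gas phase.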